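How high is the barrier of the step `C[Si](C)(C)C[N:3]=[N+:7]=[N-:5].C[C:1]#[CH:8]>>C[Si](C)(C)C[n:3]1[n:7][n:5][c:1](C)[cH:8]1`, how long are its forming bonds at the transition state, and how far has the step come there?

The forecaster could see the structures, the bonds that change, the level, the medium and what was asked; it could see no number of the calculation.

The step drawn here, read from left to right, is a 1,3-dipolar cycloaddition of an azide to an alkyne.

Partner A is `C[Si](C)(C)C[N:3]=[N+:7]=[N-:5]`, which bears N3, N5 and N7, and partner B is `[CH:8]#[C:1]C`, which bears C1 and C8.

In the drawing, N3 carries the trimethylsilylmethyl group, N5 is the terminal nitrogen and N7 stands between them. C8 bears a hydrogen and C1 bears the methyl group, and C8-C1 is the triple bond of partner B. Two bonds form, N3-C8 and N5-C1. The drawn product is a five-membered ring of three nitrogens and two carbons.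

The forecaster reasoned that an alkyl azide and a simple alkyl alkyne would react slowly, with frontier orbital gaps that would be large in both directions. The forecaster expected the alkyne to bend and the azide to lose its linearity on the way up. The forecaster judged that the silylmethyl group and the methyl on C1 would each raise the filled orbitals of their partner a little, and that neither would activate the step strongly. The forecaster inferred one value for the barrier in enthalpy from these points.

For the geometry, the forecaster mistook N5 for the more nucleophilic end of the azide, which is really the substituted nitrogen N3, and took C8 for the more electrophilic end of the alkyne, probably wrongly, since the methyl group tends to make C8 the more electron-rich carbon. The forecaster expected N5-C1 to be slightly longer and N3-C8 slightly shorter because, on that view, C1 should be the less electrophilic carbon. The forecaster reasoned that forming the ring should release a great deal of energy, and that the transition state should therefore be early, with long forming bonds.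

Now the calculation, one item at a time, beginning with the energies. Unless something else is named, barriers are counted from the separated molecules and given in enthalpy, in the gas phase, at ωB97M-V/def2-TZVP//B3LYP-D3(BJ)/def2-SVP. The step as a whole comes with a reaction energy of -72.8 kcal/mol between the separate, relaxed molecules of the two sides, in enthalpy at ωB97M-V/def2-TZVP//B3LYP-D3(BJ)/def2-SVP in the gas phase.

The frontier orbitals of the two partners come next. The gap from the HOMO of partner A to the LUMO of partner B at B3LYP-D3(BJ)/def2-SVP, 7.8 eV, is larger than the gap from the HOMO of partner B to the LUMO of partner A at B3LYP-D3(BJ)/def2-SVP, 6.7 eV.

Reshaping the partners into their geometries at the saddle point has its price, and the two prices differ. The electronic distortion energy of partner B at B3LYP-D3(BJ)/def2-SVP in the gas phase, 7.7 kcal/mol, is smaller than that of partner A, 18.0 kcal/mol. The balance of the climb then reads as one sum of cost and return. The 18.0 kcal/mol of electronic energy to distort partner A, the 7.7 kcal/mol of electronic energy to distort partner B and the electronic interaction energy of -11.3 kcal/mol between them add up to the barrier of 14.4 kcal/mol in electronic energy above the separated molecules at B3LYP-D3(BJ)/def2-SVP in the gas phase.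

The answer to the question of height is a barrier that comes to 20.1 kcal/mol above the separated molecules, in enthalpy at ωB97M-V/def2-TZVP//B3LYP-D3(BJ)/def2-SVP in the gas phase. The blind forecast of 25.0 kcal/mol for the barrier in enthalpy above the separated molecules at ωB97M-V/def2-TZVP//B3LYP-D3(BJ)/def2-SVP in the gas phase lies 4.9 kcal/mol over the calculated value.

The geometry is the second matter. The saddle point is a true one, with a single imaginary frequency of 421i cm-1, and the reacting atoms form a ring of five atoms there. The optimised structure has N3-C8 at 2.18 Å at the transition state. The forecast of 2.18 Å for N3-C8 is exactly the calculated value and counts as a hit.

The other forming bond appears as N5-C1 at 2.22 Å. The forecast of 2.27 Å for N5-C1 is 0.05 Å longer than the calculated value and counts as a hit.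

The third matter is how far the bonds have come. Bond orders are Wiberg bond orders in the IAO basis and charges are IAO charges, at B3LYP-D3(BJ)/def2-SVP. The two forming bonds show N3-C8 with a bond order of 0.28 at the transition state and N5-C1 with a bond order of 0.28. The bonds of the azide chain and the alkyne show N3-N7 with a bond order of 1.46, N7-N5 with a bond order of 2.11 and C8-C1 with a bond order of 2.55. Between the partners, the saddle point carries a net charge of 0.00 e on partner A at the transition state and a net charge of 0.00 e on partner B at the transition state.

The path runs in one stage, and along the path N3-C8 and N5-C1 change together. In numbers, the structure has a synchronicity of 0.97 at the transition state. The two forming bonds have made 21% of their change in bond order on average at the transition state. The blind forecast that the transition state would be early holds: the transition state is early.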